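The carbons whose bonds change carry their atom labels in `O=[CH:9][CH:7]1COC1>>[H][H].O=[C:9]=[C:7]1COC1`. Sorted by what happens to the bonds, this step stands with steps that start from one molecule, from two public data sets, recomputed at one level, in which likewise a hydrogen-hydrogen bond forms, two carbon-hydrogen bonds break and a carbon-carbon single bond becomes a double bond. Membership goes by the changing bonds and by which of them share an atom, not by what else the molecule bears; the largest member has 9 non-hydrogen atoms. The starting material is an aldehyde: an aldehyde group on an oxetane ring made of one oxygen and three carbons. C9 is the aldehyde carbon. It bears the carbonyl oxygen, the hydrogen H9 and a single bond to C7. C7 is a ring carbon. It bears the hydrogen H7, and its two remaining bonds run to the two ring methylene groups, each of which is joined to the ring oxygen. H9 and H7 sit on neighbouring carbons, one at each end of the C9-C7 bond. C9-H9 breaks, and C7-H7 breaks in the same step. H9-H7 forms, which gives a hydrogen molecule as one of the two products. C9-C7 rises to a double bond. At the saddle point the reacting atoms H7, C7, C9 and H9 make a ring of four atoms. The new feature of the other product is a ketene unit: C9 now bears just the oxygen and the double bond to C7, and C7 has lost its hydrogen. The two barriers are taken from the minimum at the reactant end of the path; one level serves throughout, B3LYP-D3(BJ)/def2-SVP in the gas phase, for geometries and harmonic frequencies too; in this class one molecule passes through the saddle point. The energy that vibrations keep at absolute zero, the zero-point energy, differs between starting point and saddle point: that difference is added to the electronic barrier. This step's barrier is 82.9 kcal/mol in electronic energy and 76.5 kcal/mol with zero-point energy: a correction of -6.4 kcal/mol. -6.7 kcal/mol is the median correction over 87 of the class's steps, and -7.6 kcal/mol to -5.9 kcal/mol holds four in five of them; the step told here lies inside that range. With only the electronic barrier of a further step in hand: take off 6.7 kcal/mol, keep 0.9 kcal/mol as margin; at least four of five counted steps lay inside. The rule's answer for this step is 76.2 kcal/mol, the calculated barrier 76.5 kcal/mol; they part by 0.3 kcal/mol: inside the margin.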